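`C=C[N:9]=[N+:8]=[N-:1].CS(=O)(=O)/[CH:7]=[CH:3]/C>>C=C[N:9]1[N:8]=[N:1][C@@H:7](S(C)(=O)=O)[C@@H:3]1C`

`COC[N:9]=[N+:8]=[N-:1].CS(=O)(=O)/[CH:7]=[CH:3]/C>>COC[N:9]1[N:8]=[N:1][C@H:7](S(C)(=O)=O)[C@H:3]1C`

The two reactions drawn here belong to one class: read from left to right, each is a 1,3-dipolar cycloaddition of an azide to an alkene.

The single change between the two reactions is the group on N9 of the azide: a vinyl group in the vinyl member, a methoxymethyl group in the methoxymethyl member. N9 is itself a reacting atom, and the changed group sits directly on this atom that gains a bond. In the vinyl member N9 carries a carbon double-bonded to a terminal methylene; in the methoxymethyl member it carries a methylene carbon bonded to the oxygen of a methoxy group. Each azide is a chain of three nitrogens, N9, N8 and N1, drawn with a positive formal charge on N8 and a negative one on N1. The partner in both members is one alkene, a sulfone: C7 bears a methylsulfonyl group, C3 a methyl group, and the two stand trans across the double bond. Two bonds form, N9-C3 and N1-C7, and none breaks; C3-C7 and N8-N9 each drop to a single bond. Each product is a neutral five-membered ring of N9, N8, N1, C7 and C3, a triazoline with a double bond between N8 and N1, and the vinyl or methoxymethyl group remains on N9.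

Two barriers that lie 1.0 kcal/mol or less apart count as too close to call; every barrier below is an electronic energy in the gas phase; no structure is optimised anew for either level: the geometries are those of B3LYP-D3(BJ)/def2-SVP; both members' barriers are counted from the separated molecules. For the vinyl member the barrier at B3LYP-D3(BJ)/def2-SVP is 11.6 kcal/mol, for the methoxymethyl member it is 7.6 kcal/mol: the two lie 4.0 kcal/mol apart, and the methoxymethyl member has the lower barrier. The vinyl member's barrier stands at 18.7 kcal/mol and the methoxymethyl member's at 16.1 kcal/mol at ωB97M-V/def2-TZVP; the gap is 2.6 kcal/mol, and the lower barrier is the methoxymethyl member's. Set against B3LYP-D3(BJ)/def2-SVP, ωB97M-V/def2-TZVP moves the vinyl member's barrier by +7.1 kcal/mol and the methoxymethyl member's by +8.5 kcal/mol; the methoxymethyl member's barrier less the vinyl member's makes a gap of -4.0 kcal/mol before the change and of -2.6 kcal/mol after, a move of 1.4 kcal/mol. Over 648 counted pairs, made of 640 reactions of this class, the median size of a barrier's move is 6.3 kcal/mol, that of a gap's move 0.4 kcal/mol; 0.8 kcal/mol or less is the move of eight gaps in ten; the order that is called at B3LYP-D3(BJ)/def2-SVP, in 382 pairs, stands at ωB97M-V/def2-TZVP in 328, is turned round in none and is too close to call in 54; this pair is one of those counted. With a further pair of the class in view, take the gap at B3LYP-D3(BJ)/def2-SVP as the estimate of the gap at ωB97M-V/def2-TZVP, usually to within 0.8 kcal/mol; a single barrier is another matter: its median move, 6.3 kcal/mol, is at least twice the gap's, 0.4 kcal/mol; these numbers are on the change of level alone, not on how true either level is. For this pair the gap's move is 1.4 kcal/mol: beyond the 0.8 kcal/mol that covers eight cases of ten; and the order stands: the lower barrier is the methoxymethyl member's at B3LYP-D3(BJ)/def2-SVP and at ωB97M-V/def2-TZVP.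

How often such an estimate holds was counted on some computed cases of the class; for further cases it may hold less often.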